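`COc1cccc(CC[S@@H+:1][SiH2-:3])c1>>COc1cccc(CC[S:1][SiH3:3])c1`

`COCCC[S@@H+:1][SiH2-:3]>>COCCC[S:1][SiH3:3]`

The pair shown is made of two reactions of a single class: each time, from left to right as drawn, a shift of a hydrogen from sulfur to silicon in the Lewis adduct of a silylene with a single thiol molecule, the second half of the insertion into the S-H bond, computed in the gas phase.

Both reactions have the same reacting unit at the end of a chain of two methylene carbons: the sulfur atom S1, the silicon atom Si3 bonded to it, and the former H1. On the left-hand side of each reaction, H1 stands on S1, which bears a formal positive charge, while Si3 bears a formal negative charge. On the right-hand side, the former H1 stands on Si3, which now carries three hydrogens, and neither S1 nor Si3 bears a formal charge. The right-hand side has the bond Si3-H1, which the left-hand side lacks, and S1-H1 is gone. The one group that is changed stands at the other end of the chain. In the 3-methoxyphenyl member it is a 3-methoxyphenyl group, joined to the chain through a ring carbon; in the methoxymethyl member it is a methoxymethyl group, joined through its own methylene carbon. The group stands on no atom whose bonds change and next to none: on either side of either reaction, two methylene carbons separate it from S1.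

Right-hand side less left-hand side, taken between the reactant and the product, each at its lowest located minimum: that is either member's reaction energy; neither the kind of energy nor the medium changes: each number is an electronic reaction energy in the gas phase; structures are not part of the comparison: reactants and products are those optimised at B3LYP-D3(BJ)/def2-SVP for both levels; lower means further towards the negative; at 1.0 kcal/mol or less apart, two reaction energies are too close to call. Taken at B3LYP-D3(BJ)/def2-SVP, the reaction energy is -43.9 kcal/mol in the 3-methoxyphenyl member's case and -41.9 kcal/mol in the methoxymethyl member's; the two differ by 2.0 kcal/mol, with the 3-methoxyphenyl member the lower. The reaction energies at ωB97M-V/def2-TZVP are -44.8 kcal/mol (the 3-methoxyphenyl member) and -42.5 kcal/mol (the methoxymethyl member): a difference of 2.3 kcal/mol, and the 3-methoxyphenyl member lies lower. The methoxymethyl member's reaction energy less the 3-methoxyphenyl member's equals the energy of an exchange on paper, in which the methoxymethyl member's reaction runs forwards and the 3-methoxyphenyl member's backwards. As the level changes, the 3-methoxyphenyl member's reaction energy shifts by -0.9 kcal/mol, the methoxymethyl member's by -0.6 kcal/mol; the difference was +2.0 kcal/mol and becomes +2.3 kcal/mol: a change of 0.3 kcal/mol. From 117 reactions of this class 123 pairs were formed and counted: one reaction energy shifts by 1.4 kcal/mol and a pair's difference by 0.4 kcal/mol (median sizes); in eight pairs out of ten the difference changes by 0.7 kcal/mol at most; 60 pairs can be ranked at B3LYP-D3(BJ)/def2-SVP, and at ωB97M-V/def2-TZVP the ranking is unchanged in 49, reversed in none and lost, as too close, in 11; this pair is one of the pairs counted for the class. For one more pair from the class, take the difference as it stands at B3LYP-D3(BJ)/def2-SVP and use that value at ωB97M-V/def2-TZVP: eight pairs out of ten stay within 0.7 kcal/mol; in 49 of the 60 ranked pairs the lower member stays the same; a difference changes by 0.4 kcal/mol in the median, a reaction energy on its own shifts by 1.4 kcal/mol: at least twice as much; agreement between the two settings is counted; the accuracy of either level is a separate matter. The rule, applied to this pair, misses by 0.3 kcal/mol, within the 0.7 kcal/mol allowed; the 3-methoxyphenyl member stays the lower member, at B3LYP-D3(BJ)/def2-SVP and at ωB97M-V/def2-TZVP.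

How often such an estimate holds was counted on some computed cases of the class; for further cases it may hold less often.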